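`C=[C:2]1[O:9][C:4](=O)[C@@:6]1(C)COC(C)=O>>C=[C:2]=[O:9].CC(=O)OC[C:6](C)=[C:4]=O`

`C=[C:2]1[O:9][C:4](=O)[C@:6]1(C)c1ccccn1>>C=[C:2]=[O:9].C[C:6](c1ccccn1)=[C:4]=O`

The two reactions shown share their class: either one, taken from left to right as drawn, is a [2+2] cycloreversion of a 4-alkylidene beta-lactone to two ketenes.

The single change between the two structures is one group on C6: acetoxymethyl in the acetoxymethyl member, 2-pyridyl in the 2-pyridyl member. The left-hand side of each reaction is one molecule, a four-membered ring of C2, O9, C4 and C6, with an exocyclic methylene on C2 and a carbonyl oxygen on C4. The right-hand side of each reaction is two molecules, both ketenes. One holds C2 and O9 with the methylene carbon, and carries no part of the changed group. The other holds C6 and C4 with the former carbonyl oxygen. In both members, C6-C2 breaks and C4-O9 breaks. C6-C4 rises to a double bond, and O9-C2 rises to a double bond. The changed group stands directly on C6, an atom whose bonds change, on each side: on a ring carbon at the left, on the terminal carbon of the substituted ketene at the right. The acetoxymethyl group is attached through its methylene carbon, the 2-pyridyl group through the ring carbon next to its nitrogen.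

Only the kind of energy changes; level and medium stay B3LYP-D3(BJ)/def2-SVP and the gas phase; the same structures, optimised at B3LYP-D3(BJ)/def2-SVP, are used for both kinds of energy, and the harmonic frequencies come from that level; a difference of 1.0 kcal/mol or less is too close to call; above that, the lower reaction energy is the more negative or less positive one; right-hand side less left-hand side, taken between the separate, relaxed molecules of the two sides: that is either member's reaction energy; each free energy is that of ideal gases at 1 atm and 298.15 K; both reactions split one molecule into two; the entropy gained with the new free motion enters only the free energy, with a minus sign.

The acetoxymethyl member has a reaction energy of 29.8 kcal/mol in electronic energy, the 2-pyridyl member one of 24.7 kcal/mol: a difference of 5.1 kcal/mol, and the 2-pyridyl member lies lower.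

In free energy, 12.3 kcal/mol is computed as the reaction energy of the acetoxymethyl member, 7.8 kcal/mol as that of the 2-pyridyl member; the two differ by 4.5 kcal/mol, with the 2-pyridyl member the lower.

The 2-pyridyl member's reaction energy less the acetoxymethyl member's equals the energy of an exchange on paper, in which the 2-pyridyl member's reaction runs forwards and the acetoxymethyl member's backwards.

On going from electronic energy to free energy the reaction energy of the acetoxymethyl member shifts by -17.5 kcal/mol, the one of the 2-pyridyl member by -16.9 kcal/mol; the difference was -5.1 kcal/mol and becomes -4.5 kcal/mol: a change of 0.6 kcal/mol.

For 39 pairs from 40 reactions of the class, signs aside, the median is 17.1 kcal/mol for a reaction energy's shift and 0.3 kcal/mol for a difference's change, and 0.8 kcal/mol bounds the change in eight pairs out of ten; a lower member can be named in electronic energy in 33 pairs: in free energy the same member is lower in 31, the other in none, and the call is too close in 2; that count includes this pair.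

In the case of one more pair from this class, take the difference in free energy to be its value in electronic energy: within 0.8 kcal/mol of that value eight times out of ten; the ranking is kept in 31 of 33 ranked pairs; one reaction energy alone shifts by 17.1 kcal/mol in the median, at least double the 0.3 kcal/mol of a difference; the accuracy of the harmonic treatment is not what these counts test.

This pair: a change of 0.6 kcal/mol in the difference, within the 0.8 kcal/mol that covers eight pairs in ten; the 2-pyridyl member stays the lower member, in electronic energy and in free energy.

How often such an estimate holds was counted on some computed cases of the class; for further cases it may hold less often.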